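`c1(onc(c1COc1nc2c([CH2:7][N:1]([CH2:2]C2)[C:5](=[O:3])[N:6]2CCOC[CH2:4]2)cc1)-c1ccc(cc1)F)C`

The part that moves is the bond C5-N1, shown here within its urea: `c1(onc(c1COc1nc2c([CH2:7][N:1]([CH2:2]C2)[C:5](=[O:3])[N:6]2CCOC[CH2:4]2)cc1)-c1ccc(cc1)F)C`

C5 carries the carbonyl oxygen O3 and two nitrogens, N1 and N6. N1 belongs to a saturated ring fused to a pyridine ring, and its ring neighbours are the methylene carbons C2 and C7, while N6 belongs to a morpholine ring. No bond forms or breaks: this is a rotation around the bond from carbon to nitrogen in a urea. Far from this axis, the pyridine ring holds an oxymethylene link to an isoxazole ring bearing a methyl group and a fluorophenyl group. Both geometries and energies were computed with a neural network potential, OrbMol v2.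

The forecast came first, and the forecaster saw the kind of step, the drawing and a short note on the start, and no number. It reasoned that the carbonyl was shared between two nitrogen donors, N1 and N6, which left C5-N1 with less partial double character than the bond of a simple amide. It also judged that the morpholine ring pressed on whichever ring carbon of N1 faced it, leaving the starting form already twisted and somewhat pyramidal, which raised the start and lowered the barrier. At the saddle point it pictured N1 turned roughly perpendicular to the carbonyl plane and fully pyramidal, with N6 donating more strongly and repaying part of the lost donation. It therefore settled on a modest barrier, well under that of an ordinary amide. It saw C7 and C2 only trading places between the oxygen side and the morpholine side, took the two minima for almost degenerate, and gave the start a marginal edge through a weak attraction between O3 and the more acidic hydrogens on C7, beside the electron-poor pyridine ring. For the axis it pictured a stretch to an essentially single bond at the saddle point.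

OrbMol v2 was trained to match ωB97M-V/def2-TZVPD. In the form it leaves C7 stands on the side of O3, and in the form it reaches C2 does. C5-N1 passes from 1.39 Å through 1.43 Å in the transition state to 1.38 Å. The guess for the axis at the saddle point, 1.44 Å, came out 0.01 Å too long. The torsion angle O3-C5-N1-C2 runs from about 145° through 64° at the transition state to about 5°, and the torsion angle O3-C5-N1-C7 passes from about 0° in the form it leaves to -65° in the transition state and to about -140° in the form it reaches. At the saddle point both groups on N1 lean toward O3, one on each face of the carbonyl plane. At the transition state the angle sum at N1 comes to about 335°; it is 348° in the form it leaves and 352° in the form it reaches.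

The remaining bonds of the urea carbon complete the geometry. C5-N6 goes from 1.38 Å through 1.35 Å in the transition state to 1.39 Å. The twist about C5-N6 (zero when flat) is about 5° in the form it leaves, about 0° in the transition state and about 5° in the form it reaches. C5-O3 keeps the value 1.22 Å from start to end.

The measure is gas-phase electronic energy, from the starting form. The calculation sets the crossing at an 8.2 kcal/mol barrier. The path began from a single starting conformer. For the barrier the forecast was 9.0 kcal/mol, 0.8 kcal/mol too high. The form it reaches stands behind a return barrier of 7.0 kcal/mol. The step ends 1.2 kcal/mol above its start. On end minus start the forecaster offered 0.2 kcal/mol, which is 1.0 kcal/mol too low. Only one of the two paths over the top was followed.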